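`C[N+:9]([B-:1](F)(F)[CH2:3][C:8](c1cccc(C#N)c1)=[CH2:2])=[CH2:5]>>C[N:9]([B:1](F)F)[CH2:5][CH2:2][C:8](c1cccc(C#N)c1)=[CH2:3]`

`C[N+:9]([B-:1](F)(F)[CH2:3][C:8](C(F)F)=[CH2:2])=[CH2:5]>>C[N:9]([B:1](F)F)[CH2:5][CH2:2][C:8](C(F)F)=[CH2:3]`

Each of the two reactions drawn here, read from left to right, is a transfer of the allyl group from boron to the imine carbon within the adduct of an allylborane with an imine, over a ring of six, giving an aminoborane.

The 3-cyanophenyl member and the difluoromethyl member share one reacting core. In each reactant, N9 carries a methyl group, is double-bonded to the methylene carbon C5 and is bonded to B1, with a formal positive charge on N9 and a formal negative charge on B1. B1 bears two fluorines and the allyl chain: its methylene C3 is joined to C8, and C8 is double-bonded to the terminal methylene C2. In both members the new bond C2-C5 forms and C3-B1 breaks. In the same step C2-C8 drops to a single bond, C8-C3 rises to a double bond and N9-C5 drops to a single bond. The ring of reacting atoms runs through B1, C3, C8, C2, C5 and N9. The one group that is changed sits on C8, next to both C2 and C3, the carbons that gain and lose a bond; C8 itself keeps its three neighbours. In the 3-cyanophenyl member that group is a benzene ring with a cyano group at the meta position; in the difluoromethyl member it is a carbon bearing one hydrogen and two fluorines. Each product is a neutral aminoborane: N9 holds the methyl group, B1 and C5, B1 keeps its two fluorines, and the chain runs from C5 through C2 to C8, which now carries the terminal methylene C3.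

All barriers here are electronic energies in the gas phase; for either member a barrier is the height above the reactant at its lowest located minimum; two barriers that lie 1.0 kcal/mol or less apart count as too close to call; the geometries come from B3LYP-D3(BJ)/def2-SVP for both levels. Each member's transition state is a boat; the chair paths are not compared here. At B3LYP-D3(BJ)/def2-SVP, the 3-cyanophenyl member has a barrier of 13.6 kcal/mol and the difluoromethyl member one of 15.0 kcal/mol, a gap of 1.4 kcal/mol with the 3-cyanophenyl member as the lower. The 3-cyanophenyl member comes to a barrier of 18.0 kcal/mol at ωB97M-V/def2-TZVP, the difluoromethyl member to one of 20.4 kcal/mol: the two lie 2.4 kcal/mol apart, and the 3-cyanophenyl member has the lower barrier. With the change of level the 3-cyanophenyl member's barrier moves by +4.4 kcal/mol and the difluoromethyl member's by +5.4 kcal/mol: the gap (the difluoromethyl member's barrier less the 3-cyanophenyl member's) goes from +1.4 kcal/mol to +2.4 kcal/mol and so moves by 1.0 kcal/mol. For the 213 pairs counted in this class, which 158 reactions make up, barriers move by 3.8 kcal/mol in the median, gaps by 0.5 kcal/mol, each taken without its sign; in eight of ten pairs the gap moves by 0.9 kcal/mol at most; of the 136 pairs with a called gap at B3LYP-D3(BJ)/def2-SVP the order is the same at ωB97M-V/def2-TZVP for 130, the other way round for none and too close to call for 6; the class's count takes in this pair too. Where a further pair of the class comes in, the gap at B3LYP-D3(BJ)/def2-SVP carries over to ωB97M-V/def2-TZVP as it is, within 0.9 kcal/mol in eight cases of ten; against a gap's 0.5 kcal/mol, a barrier's own median move is 3.8 kcal/mol: twice as much or more; the 0.9 kcal/mol comes from the spread of the gaps' moves and says nothing of the error of either level. Worked on this pair: a move of 1.0 kcal/mol, beyond the allowance of 0.9 kcal/mol; the 3-cyanophenyl member has the lower barrier at B3LYP-D3(BJ)/def2-SVP and at ωB97M-V/def2-TZVP alike: the order holds.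

How often such an estimate holds was counted on some computed cases of the class; for further cases it may hold less often.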